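`Fc1ccc([C:1]#[N+:8][O-:5])cc1.Br[C:2]#[CH:9]>>Fc1ccc(-[c:1]2[n:8][o:5][cH:9][c:2]2Br)cc1`

`Fc1ccc([C:1]#[N+:8][O-:5])cc1.C[C:2]#[CH:9]>>C[c:2]1[c:1](-c2ccc(F)cc2)[n:8][o:5][cH:9]1`

Read from left to right, both reactions drawn here are of one class: each is a 1,3-dipolar cycloaddition of a nitrile oxide to an alkyne.

The single change between the two structures lies on the alkyne: the bromo member carries a bromine atom on C2, and the methyl member carries a methyl group there. Both members start from one nitrile oxide; its partner is bromoethyne in the bromo member and propyne in the methyl member. The nitrile oxide is a chain of C1, N8 and O5, with a formal positive charge on N8 and a formal negative charge on O5, and a para-fluorophenyl ring stands on C1. At the other end of the alkyne, C9 carries a hydrogen atom. Two bonds form in each member, C1-C2 and O5-C9, and no bond is drawn as breaking. C1-N8 and C2-C9 are triple bonds in the reactants and double bonds in the products. The changed group stands on C2, an atom that gains a bond. C1, N8, O5, C9 and C2 make up the five-membered ring of each product. The bromo member yields a bromoisoxazole, the methyl member a methylisoxazole; in each product the para-fluorophenyl ring on C1 and the changed group on C2 stand on neighbouring ring atoms, and C9 keeps its hydrogen.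

The two barriers have the same kind of zero: the separated molecules; one set of geometries, from the gas phase, serves both media; all barriers here are electronic energies from one level, B3LYP-D3(BJ)/def2-SVP; two barriers that lie 1.0 kcal/mol or less apart count as too close to call. The barriers in the gas phase are 11.2 kcal/mol for the bromo member and 13.0 kcal/mol for the methyl member; between the two lies a gap of 1.8 kcal/mol, the bromo member being the lower. In a conductor-like polarizable continuum model of toluene the barrier is 12.2 kcal/mol for the bromo member and 13.9 kcal/mol for the methyl member: the two lie 1.7 kcal/mol apart, and the bromo member has the lower barrier. Going from the gas phase to the conductor-like model of toluene, the barrier of the bromo member moves by +1.0 kcal/mol, that of the methyl member by +0.9 kcal/mol: the gap (the methyl member's barrier less the bromo member's) goes from +1.8 kcal/mol to +1.7 kcal/mol and so moves by 0.1 kcal/mol. With 244 pairs of 171 reactions of this class counted, a single barrier moves by a median of 1.1 kcal/mol, the gap of a pair by a median of 0.2 kcal/mol, signs left aside; eight of ten gaps stay within 0.5 kcal/mol; taken over the 130 pairs whose gap is called in the gas phase: the same order in the conductor-like model of toluene in 116, the other order in none, too close to call in 14; the class's count takes in this pair too. As for a further pair of this class, take the gap in the gas phase as the estimate of the gap in the conductor-like model of toluene, usually to within 0.5 kcal/mol; the barriers themselves move at least twice as far: 1.1 kcal/mol in the median against 0.2 kcal/mol; the 0.5 kcal/mol comes from the spread of the gaps' moves and says nothing of the error of the continuum model. This pair's gap moves by 0.1 kcal/mol, within the allowance of 0.5 kcal/mol; the bromo member has the lower barrier in the gas phase and in the conductor-like model of toluene alike: the order holds.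

How often such an estimate holds was counted on some computed cases of the class; for further cases it may hold less often.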